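The question is which bonds change in `C/[CH:8]=[CH:2]/[CH2:4][SiH2:7]c1ccc(C#N)cc1>>C[C@@H:8]([CH:2]=[CH2:4])[SiH2:7]c1ccc(C#N)cc1`, and what barrier this step has. In the reactant `C/[CH:8]=[CH:2]/[CH2:4][SiH2:7]c1ccc(C#N)cc1`, Si7 carries two hydrogens and a benzene ring with a cyano group para to the silicon, and its fourth bond goes to the methylene carbon C4. C4 is joined to C2, and C2 is doubly bonded to C8, so the silicon stands one carbon away from the double bond. C2 and C8 each bear one hydrogen, C8 also bears a methyl group, and the double bond is drawn trans. The reacting atoms are Si7 and the three-carbon chain C4, C2, C8, with the methyl group on one end of that chain and the silicon on the other. The step drawn here, read from left to right, is a 1,3-silyl shift of an allylsilane. Four bonds are involved, and all of them lie within this set of atoms. Si7-C8 forms as a new bond, and Si7-C4 breaks. C4-C2 rises to a double bond, and C2-C8 drops to a single bond. The aryl group and the two hydrogens on Si7 stay on the silicon, and the methyl group stays on C8. New in the product `[CH2:4]=[CH:2][C@H:8](C)[SiH2:7]c1ccc(C#N)cc1`, an isomer of the reactant, is a terminal double bond between C2 and C4, with C4 now a methylene end bearing two hydrogens. C8 now bears the silicon, the methyl group, one hydrogen and C2, and it is drawn as a stereocentre. On geometries from B3LYP-D3(BJ)/def2-SVP throughout: electronic energies in the gas phase, with barriers from the reactant at its lowest located minimum. At B3LYP/def2-SVP this step's barrier is 49.0 kcal/mol, at B3LYP-D3(BJ)/def2-SVP 48.7 kcal/mol: a move by -0.3 kcal/mol. Of its class 138 steps are computed alike: for them that move has a median of -1.6 kcal/mol, and eight of ten lie between -2.6 kcal/mol and -0.4 kcal/mol: this step lies over the upper end of that span. What to allow for on a next step of this class computed alike: 1.2 kcal/mol around the barrier at B3LYP/def2-SVP with the class's median added, as in eight of ten or more of these steps. On this step itself 49.0 kcal/mol with the median added gives 47.4 kcal/mol, 1.3 kcal/mol from the 48.7 kcal/mol at B3LYP-D3(BJ)/def2-SVP: outside that allowance; with nothing added the two barriers lie 0.3 kcal/mol apart; this step is one of the 138 steps counted.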